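Bonds to make in `Br/[CH:7]=[CH:6]/[CH:9]=[CH2:5].Fc1ccc(C[CH:4]=[O:2])cc1>>Fc1ccc(C[C@H:4]2[C@H:7](Br)[CH:6]=[CH:9][CH2:5][O:2]2)cc1`: C7-C4 and C5-O2. C7 is the bromine-bearing end of the diene chain, and C5 is its methylene end. C4 is the aldehyde carbon, and O2 is its oxygen. Each end of the chain C7, C6, C9, C5 meets one atom of the carbonyl group.

The bonds around them change as well. C4-O2 drops to a single bond. C7-C6 drops to a single bond, and so does C9-C5. C6-C9 rises to a double bond. I walk round the product ring: O2, C4, C7, C6, C9, C5. That makes six atoms, closed by the two new bonds. The bromine stays on C7. The fluorophenyl ring stays attached to C4 through its methylene.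

As drawn, from left to right, this step is a hetero-Diels-Alder reaction of a diene with a heterodienophile.

Now the saddle point. The reacting atoms there form a ring of six atoms, and the shape is exo. Its geometry comes from an optimisation at B3LYP-D3(BJ)/def2-SVP in gas phase, and so do the minima on both sides. The other two levels, M06-2X/6-31G(d) and ωB97X-D/def2-TZVP, are single points on those structures. What does each level give for the barrier of this step? How far does each single point stand from the geometry's own level? And what happens to the reaction energy?

What follows is electronic energy at B3LYP-D3(BJ)/def2-SVP in the gas phase, with each barrier counted from the separated molecules, wherever nothing else is named.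

I begin with the barrier. For this step the calculation gives a 17.1 kcal/mol barrier above the separated molecules, in electronic energy at B3LYP-D3(BJ)/def2-SVP in the gas phase. The next single point assigns the step a 19.6 kcal/mol barrier above the separated molecules, in electronic energy at M06-2X/6-31G(d)//B3LYP-D3(BJ)/def2-SVP in the gas phase. The remaining one assigns it a 25.8 kcal/mol barrier above the separated molecules, in electronic energy at ωB97X-D/def2-TZVP//B3LYP-D3(BJ)/def2-SVP in the gas phase.

Now the two ends of the step. I keep the same order of levels. The computed value for the step is a -31.0 kcal/mol reaction energy between the separate, relaxed molecules of the two sides, in electronic energy at B3LYP-D3(BJ)/def2-SVP in the gas phase. The next entry is a -36.9 kcal/mol reaction energy between the separate, relaxed molecules of the two sides, in electronic energy at M06-2X/6-31G(d)//B3LYP-D3(BJ)/def2-SVP in the gas phase. I close this set with a -28.5 kcal/mol reaction energy between the separate, relaxed molecules of the two sides, in electronic energy at ωB97X-D/def2-TZVP//B3LYP-D3(BJ)/def2-SVP in the gas phase.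

Back to the barrier, and to the gap between each single point and the geometry's own level. I take the levels in the same order again. In electronic energy in the gas phase, the change from B3LYP-D3(BJ)/def2-SVP to M06-2X/6-31G(d)//B3LYP-D3(BJ)/def2-SVP raises the barrier, counted from the separated molecules, by 2.5 kcal/mol. For the remaining level, in electronic energy in the gas phase, the change from B3LYP-D3(BJ)/def2-SVP to ωB97X-D/def2-TZVP//B3LYP-D3(BJ)/def2-SVP raises the barrier, counted from the separated molecules, by 8.7 kcal/mol.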